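`C[C:1]#[N+:9][N-:3][C:5](c1c(F)c(F)c(F)c(F)c1F)=[C:8](C)[CH3:6]`

Two bonds stand at the centre of the board: H6-C6 has to break and H6-C1 has to form, in `C[C:1]#[N+:9][N-:3][C:5](c1c(F)c(F)c(F)c(F)c1F)=[C:8](C)[CH3:6]>>C/[CH:1]=[N:9]/[N:3]=[C:5](/c1c(F)c(F)c(F)c(F)c1F)[C:8](C)=[CH2:6]`. As drawn, from left to right, this step is a [1,6] shift of hydrogen from a methyl group, cis to the dipole on the far carbon of the vinyl group, to the nitrile carbon of an N-vinyl nitrile imine, giving an azine. This shift is one of two rival steps of this nitrile imine, and this calculation does not show it to beat the other, ring closure to a 4H-pyrazole.

Let us read the left side slowly, atom by atom. C1 carries a methyl group and is joined to N9 by a triple bond. N9 bears the formal positive charge, and N3 next to it bears the formal negative charge. N3 is joined to C5, which carries the pentafluorophenyl ring and a double bond to C8. C8 carries two methyl groups, and C6 is the carbon of one of them, with H6 among its three hydrogens. Walking along the chain from C6 to C1, we pass C8, C5, N3 and N9, so H6 has to go from one end of a chain of six heavy atoms to the other.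

Now the right side. C1 holds the former H6 and is joined to N9 by a double bond, N9 and N3 share a single bond, and both formal charges are gone. C5-N3 rises to a double bond, C8-C5 drops to a single bond, and C6-C8 rises to a double bond, which leaves a methylene end on C8. The pentafluorophenyl ring stays as drawn on both sides, and so do the methyl group on C1 and the other methyl group on C8.

Those are the drawn changes. For anything along the path we turn to the calculation, and we fix its terms. Bond orders are Wiberg bond orders in the IAO basis and charges are IAO charges. Unless something else is named, barriers are counted from the minimum at the reactant end of the path and given in electronic energy, in the gas phase, at B3LYP-D3(BJ)/def2-SVP.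

How do H6, C1 and C6 stand along the path? 2% into the stretch of the path in which the bonds change, the electronic energy at B3LYP-D3(BJ)/def2-SVP in the gas phase stands at 9.2 kcal/mol above the minimum at the reactant end of the path; H6-C1 is 2.00 Å long (bond order 0.05), H6-C6 is 1.11 Å long (0.89).

Where does the transition state lie? The transition state lies at 50% of the stretch of the path in which the bonds change.

And how high does it stand? The calculation finds a 20.1 kcal/mol barrier at B3LYP-D3(BJ)/def2-SVP in the gas phase, in electronic energy, above the minimum at the reactant end of the path. Beside it stands a 23.7 kcal/mol barrier at ωB97M-V/def2-TZVP//B3LYP-D3(BJ)/def2-SVP in the gas phase, in electronic energy, above the minimum at the reactant end of the path.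

How far have the bonds around H6 moved at that point? At the transition state the two forming and breaking bonds stand, on average, at 47% of their change in bond order; under 40% counts as early and over 60% as late, so it is central; the per cent of the stretch measures something else, the place on the way. Along the path the bonds change in one stage.

Back to H6, C1 and C6: 73% into the stretch of the path in which the bonds change, the electronic energy at B3LYP-D3(BJ)/def2-SVP in the gas phase stands at 11.1 kcal/mol above the minimum at the reactant end of the path; H6-C1 is 1.12 Å long (bond order 0.79), H6-C6 is 1.74 Å long (0.12).

From the point at 73% of that stretch the energy has 31.0 kcal/mol yet to fall to the minimum at the product end of the path. The calculation gives a reaction energy of -19.9 kcal/mol at B3LYP-D3(BJ)/def2-SVP in the gas phase, in electronic energy, between the minima at the two ends of the path.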